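The bonds that have to be made and broken are read off the reaction as drawn, `FC(F)[CH2:8][OH:7].C[C:6](C)=[N:4]c1cccnc1>>FC(F)[CH:8]=[O:7].C[CH:6](C)[NH:4]c1cccnc1`. H8 moves from C8 to C6, so H8-C8 breaks and H8-C6 forms. H7 moves from O7 to N4, so O7-H7 breaks and H7-N4 forms. With both hydrogens gone from the alcohol `[OH:7][CH2:8]C(F)F`, C8-O7 rises to a double bond in `[O:7]=[CH:8]C(F)F`. In the imine `C[C:6](C)=[N:4]c1cccnc1`, C6-N4 drops to a single bond, which gives `C[CH:6](C)[NH:4]c1cccnc1`. C8 bears the difluoromethyl group throughout, C6 keeps its two methyl groups, and N4 keeps its pyridine ring. The step drawn here, read from left to right, is an uncatalysed transfer of two hydrogens from an alcohol to an imine.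

The saddle point of this step and the minima on both sides were optimised at B3LYP-D3(BJ)/def2-SVP in the gas phase, and every other level here is a single point on those optimised structures. How high is the barrier at the level of the geometry? What do the single points give for this one saddle point? Energies are given in electronic energy at B3LYP-D3(BJ)/def2-SVP in the gas phase and a barrier is counted from the separated molecules, unless something else is named. The optimised structures themselves yield a barrier of 19.0 kcal/mol above the separated molecules, in electronic energy at B3LYP-D3(BJ)/def2-SVP in the gas phase. A single point with another basis set comes out at a barrier of 25.5 kcal/mol above the separated molecules, in electronic energy at B3LYP-D3(BJ)/def2-TZVP//B3LYP-D3(BJ)/def2-SVP in the gas phase. A single point with another functional comes out at a barrier of 18.7 kcal/mol above the separated molecules, in electronic energy at PBE0-D3(BJ)/def2-SVP//B3LYP-D3(BJ)/def2-SVP in the gas phase.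

What separates the two sides of the step once the hydrogens have moved? The level of the geometry gives a reaction energy of 1.4 kcal/mol between the separate, relaxed molecules of the two sides, in electronic energy at B3LYP-D3(BJ)/def2-SVP in the gas phase. The single point with another basis set gives a reaction energy of 3.7 kcal/mol between the separate, relaxed molecules of the two sides, in electronic energy at B3LYP-D3(BJ)/def2-TZVP//B3LYP-D3(BJ)/def2-SVP in the gas phase. The single point with another functional gives a reaction energy of 1.7 kcal/mol between the separate, relaxed molecules of the two sides, in electronic energy at PBE0-D3(BJ)/def2-SVP//B3LYP-D3(BJ)/def2-SVP in the gas phase.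

How far does the barrier at each single point stand from the value at the level of the geometry? Taking the basis set first, in electronic energy in the gas phase, the change from B3LYP-D3(BJ)/def2-SVP to B3LYP-D3(BJ)/def2-TZVP//B3LYP-D3(BJ)/def2-SVP raises the barrier, counted from the separated molecules, by 6.5 kcal/mol. Turning to the other functional, in electronic energy in the gas phase, the change from B3LYP-D3(BJ)/def2-SVP to PBE0-D3(BJ)/def2-SVP//B3LYP-D3(BJ)/def2-SVP moves the barrier, counted from the separated molecules, by 0.3 kcal/mol: the two values count as about the same.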